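The two reactants, `CC1=C(F)CS(=O)(=O)C1` and `CC1=C(C2CCC2)CS(=O)(=O)C1`, are five-membered rings built from four carbons and one sulfur. The reaction drawn for the fluoro member is `C[C:9]1=[C:7](F)[CH2:8][S:2](=O)(=O)[CH2:6]1>>C[C:9]([C:7](F)=[CH2:8])=[CH2:6].O=[S:2]=O`, and that for the cyclobutyl member is `C[C:9]1=[C:7](C2CCC2)[CH2:8][S:2](=O)(=O)[CH2:6]1>>C[C:9]([C:7](C1CCC1)=[CH2:8])=[CH2:6].O=[S:2]=O`. In both, the sulfur S2 bears two oxygens and is bonded to the methylene carbons C6 and C8, while C9 and C7 share the ring double bond. A methyl group stands on C9 in both. The one difference stands on C7: a fluorine in the fluoro member and a cyclobutyl ring in the cyclobutyl member.

The two carbon-sulfur bonds C6-S2 and C8-S2 break in the same step, and sulfur dioxide leaves the ring. C8-C7 and C9-C6 rise to double bonds in the diene, and C7-C9 drops to a single bond. C7 is bonded directly to C8, so the varied group sits next to the breaking bond C8-S2. C9 stands between C7 and C6, so the group is set one atom off from the breaking bond C6-S2.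

What would the exchange of one group do to the barrier? The forecaster reasoned that electron density flowing from the carbon framework toward the departing sulfur dioxide would help. It thought that a cyclobutyl group would donate weakly and mildly stabilise the carbon array of the transition state. It argued that fluorine would act as a strong acceptor and slightly destabilise that array. The forecaster concluded that the cyclobutyl member would have the lower barrier, and it guessed a figure for the gap.

What follows is electronic energy at ωB97M-V/def2-TZVP on geometries from B3LYP-D3(BJ)/def2-SVP in the gas phase wherever nothing else is named, with each barrier counted from the reactant at its lowest located minimum. The blind forecast that the cyclobutyl member would have the lower barrier does not hold: the barrier in electronic energy above the reactant at its lowest located minimum at ωB97M-V/def2-TZVP//B3LYP-D3(BJ)/def2-SVP in the gas phase for the fluoro member, 33.9 kcal/mol, is lower than that for the cyclobutyl member, 36.0 kcal/mol. In the calculation, the barrier in electronic energy above the reactant at its lowest located minimum at ωB97M-V/def2-TZVP//B3LYP-D3(BJ)/def2-SVP in the gas phase of the cyclobutyl member lies 2.1 kcal/mol above that of the fluoro member. Concerning the size of that difference, the blind forecast of 1.5 kcal/mol for the gap by which the cyclobutyl member would lie below the other, both barriers taken in electronic energy above the reactant at its lowest located minimum at ωB97M-V/def2-TZVP//B3LYP-D3(BJ)/def2-SVP in the gas phase, came out 3.6 kcal/mol too large.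

Each transition state can now be read bond by bond. Charges are IAO charges and bond orders are Wiberg bond orders in the IAO basis, at B3LYP-D3(BJ)/def2-SVP. C8 is bonded to the carbon that bears the varied group, and the bond to ask about next is C8-S2. Here C8-S2 has covered 49% of the way to its product bond order at the transition state of the fluoro member, and C8-S2 has covered 44% of the way to its product bond order at the transition state of the cyclobutyl member. Across the ring, at C6, C6-S2 has covered 56% of the way to its product bond order at the transition state of the fluoro member, and C6-S2 has covered 61% of the way to its product bond order at the transition state of the cyclobutyl member. For the place of the saddle point on the path, the transition state is central in both members.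

The atom beside the varied group can also be compared by its charge: the charge on C8 at the transition state of the fluoro member, -0.39 e, is more negative than that at the transition state of the cyclobutyl member, -0.36 e. For the other reacting atoms, the two members are about the same in the charge on C6 and the charge on S2, all at the transition state. At the end of the step, the reaction energy in electronic energy between the separate, relaxed molecules of the two sides at ωB97M-V/def2-TZVP//B3LYP-D3(BJ)/def2-SVP in the gas phase for the fluoro member, 15.1 kcal/mol, is lower than that for the cyclobutyl member, 19.4 kcal/mol.

For comparison, the fluoro member has a barrier for the fluoro member of 20.0 kcal/mol in electronic energy above the reactant at its lowest located minimum at B3LYP-D3(BJ)/def2-SVP in the gas phase. The cyclobutyl member shows a barrier for the cyclobutyl member of 21.0 kcal/mol in electronic energy above the reactant at its lowest located minimum at B3LYP-D3(BJ)/def2-SVP in the gas phase.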